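`[CH:7]#[N+:2][S-:4].CC[CH:8]=[C:1](C)C`

Notes to self on this one. Two bonds have to be made: C7-C8 and S4-C1. Neither exists on the left, and each is a new ring bond on the right. No bond is drawn as breaking outright. C7-N2 is drawn triple on the left and double on the right, and C8-C1 drops to a single bond.

The reaction as drawn: `[CH:7]#[N+:2][S-:4].CC[CH:8]=[C:1](C)C>>CC[C@H:8]1[CH:7]=[N:2][S:4][C:1]1(C)C`.

As drawn, from left to right, this step is a 1,3-dipolar cycloaddition of a nitrile sulfide to an alkene.

Reading the left side, there are two separate molecules. The partner `[CH:7]#[N+:2][S-:4]` is a three-atom chain of C7, N2 and S4, with one hydrogen on C7, a formal plus on N2 and a formal minus on S4. C7 and S4 are the two ends of that chain, so those are the atoms that pick up new neighbours, while N2 stays in the middle and gets none. The alkene `CC[CH:8]=[C:1](C)C` has its double bond between C8 and C1. C8 carries one hydrogen and the ethyl group; C1 carries two methyl groups.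

The labels say who meets whom: C7 meets C8, the carbon with the ethyl group, and S4 meets C1, the carbon with the two methyl groups.

The right side is one molecule, `CC[C@H:8]1[CH:7]=[N:2][S:4][C:1]1(C)C`, and the formal charges are gone. Its ring has five atoms. Going round it: C1, C8, C7, N2, S4, and back to C1. C7 keeps its hydrogen, and C8 is the stereocentre as drawn.

Conventions for these notes: energies are given in electronic energy at B3LYP-D3(BJ)/def2-SVP in the gas phase, unless something else is named, and a barrier is counted from the complex of the two partners; bond orders are Wiberg bond orders in the IAO basis and charges are IAO charges.

The atom pairs to watch are C7 and C8, and S4 and C1. 2% into the stretch of the path in which the bonds change, the electronic energy at B3LYP-D3(BJ)/def2-SVP in the gas phase stands at 8.3 kcal/mol above the complex of the two partners; C7-C8 is 2.60 Å long (bond order 0.06), S4-C1 is 3.12 Å long (0.05).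

Where does the transition state lie? The transition state lies at 25% of the stretch of the path in which the bonds change.

How high does it stand? The calculation has a 12.8 kcal/mol barrier in electronic energy above the complex of the two partners at B3LYP-D3(BJ)/def2-SVP in the gas phase, and right beside it stands a 16.6 kcal/mol barrier in electronic energy above the complex of the two partners at ωB97M-V/def2-TZVP//B3LYP-D3(BJ)/def2-SVP in the gas phase.

How far have the forming bonds come there? The two forming bonds have made 25% of their change in bond order at the transition state, on average: by that measure (under 40% early, over 60% late) it is early; where it lies on the way, in per cent of the stretch, is another measure.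

Along the path the bonds change in one stage.

Now C7-C8 and S4-C1 again. 51% into the stretch of the path in which the bonds change, the electronic energy at B3LYP-D3(BJ)/def2-SVP in the gas phase stands at 1.9 kcal/mol above the complex of the two partners; C7-C8 is 1.79 Å long (bond order 0.75), S4-C1 is 2.76 Å long (0.49).

The point at 51% of that stretch is not the path's end: its energy stands 40.7 kcal/mol above the minimum at the product end of the path. The calculation finds a reaction energy in electronic energy between the minima at the two ends of the path at B3LYP-D3(BJ)/def2-SVP in the gas phase that comes to -38.8 kcal/mol. This step's reaction energy is better taken from ωB97M-V/def2-TZVP, which on the same geometries gives -47.6 kcal/mol.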